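Groups first, as drawn in `C/[N:9]=[N+:6](\C)[N-:3]C(=O)C(F)F.CS[C:8]#[CH:5]>>CS[C:8]1=[CH:5][N:9](C)[N:6](C)[N:3]1C(=O)C(F)F`: N3 carries the difluoroacetyl group and the formal minus charge, N6 carries a methyl group and the formal plus charge, and N9 carries a methyl group. On the alkyne, C8 carries the methylthio group and C5 carries a hydrogen.

The step drawn here, read from left to right, is a 1,3-dipolar cycloaddition of an azimine to an alkyne.

Two bonds form, N9-C5 and N3-C8, and they close a ring of five atoms. N9-N6 drops to a single bond, and C5-C8 drops from a triple to a double bond.

How high should the barrier be, and how far down should the step go? The forecaster reasoned, probably mistakenly, that the acyl group would make N3 the electrophilic end of the dipole; that end is more likely N9. On that premise, it reasoned that N9 would remain the nucleophilic end, which is probably N3 instead. The methylthio group was thought to push electron density toward C5 and to leave C8 the electrophilic carbon. The forecaster concluded that pairing N3 with C8 and N9 with C5 should ease the barrier, a mistaken inference from its own assignments, which would pair like ends rather than a nucleophilic end with an electrophilic one. The forecaster argued that a dipole with weak nitrogen-nitrogen pi bonding should react readily. For the energy of the step, the forecaster reasoned that two strong new bonds would replace a weak nitrogen-nitrogen pi bond and one alkyne pi bond. The forecaster judged that the fragile azimine would make the step run downhill.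

Before any height, the convention: unless something else is named, an energy here is an electronic energy at ωB97M-V/def2-TZVP on geometries from B3LYP-D3(BJ)/def2-SVP in the gas phase, and a barrier is counted from the separated molecules. The saddle point stands at a barrier in electronic energy above the separated molecules at ωB97M-V/def2-TZVP//B3LYP-D3(BJ)/def2-SVP in the gas phase that comes to 11.3 kcal/mol. On that barrier: the blind forecast of 16.0 kcal/mol for the barrier in electronic energy above the separated molecules at ωB97M-V/def2-TZVP//B3LYP-D3(BJ)/def2-SVP in the gas phase came out 4.7 kcal/mol too high.

Now the kinds of energy, one by one. Next in line stands a barrier in electronic energy with zero-point energy above the separated molecules at ωB97M-V/def2-TZVP//B3LYP-D3(BJ)/def2-SVP in the gas phase that comes to 12.1 kcal/mol. Enthalpy comes with a barrier in enthalpy above the separated molecules at ωB97M-V/def2-TZVP//B3LYP-D3(BJ)/def2-SVP in the gas phase that comes to 11.7 kcal/mol. Free energy brings a barrier in free energy (harmonic, 1 atm) above the separated molecules at ωB97M-V/def2-TZVP//B3LYP-D3(BJ)/def2-SVP in the gas phase that comes to 25.6 kcal/mol. The Grimme treatment of the low modes brings a barrier in free energy (low modes after Grimme, 1 atm) above the separated molecules at ωB97M-V/def2-TZVP//B3LYP-D3(BJ)/def2-SVP in the gas phase that comes to 25.9 kcal/mol.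

The standard state of a free energy for dissolved molecules is the fixed reference concentration at which each species is counted. Switching the standard state, the calculation has a barrier in free energy (harmonic, 1 M) above the separated molecules at ωB97M-V/def2-TZVP//B3LYP-D3(BJ)/def2-SVP in the gas phase that comes to 23.7 kcal/mol. With the Grimme low modes, it has a barrier in free energy (low modes after Grimme, 1 M) above the separated molecules at ωB97M-V/def2-TZVP//B3LYP-D3(BJ)/def2-SVP in the gas phase that comes to 24.0 kcal/mol.

Same geometries, other levels: with the saddle point and the minima on both sides kept as optimised at B3LYP-D3(BJ)/def2-SVP, the barrier in electronic energy above the separated molecules in the gas phase comes to 2.2 kcal/mol at B3LYP-D3(BJ)/def2-SVP, 9.6 kcal/mol at M06-2X/6-311+G(d,p), 6.2 kcal/mol at M06-2X/6-31G(d), 12.5 kcal/mol at M06-2X/def2-TZVP and 11.3 kcal/mol at ωB97M-V/def2-TZVP. Taking the geometry's own level as the reference, in electronic energy in the gas phase, the change from B3LYP-D3(BJ)/def2-SVP to M06-2X/6-31G(d)//B3LYP-D3(BJ)/def2-SVP raises the barrier, counted from the separated molecules, by 4.0 kcal/mol. Then, in electronic energy in the gas phase, the change from B3LYP-D3(BJ)/def2-SVP to M06-2X/6-311+G(d,p)//B3LYP-D3(BJ)/def2-SVP raises the barrier, counted from the separated molecules, by 7.4 kcal/mol. Finally, in electronic energy in the gas phase, the change from B3LYP-D3(BJ)/def2-SVP to M06-2X/def2-TZVP//B3LYP-D3(BJ)/def2-SVP raises the barrier, counted from the separated molecules, by 10.3 kcal/mol.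

Solvent comes last: going from the gas phase to a conductor-like polarizable continuum model of acetonitrile at B3LYP-D3(BJ)/def2-SVP, in electronic energy, raises the barrier, counted from the separated molecules, by 6.0 kcal/mol. With a second model of that solvent, going from the gas phase to the SMD (solvation model based on density) continuum model of acetonitrile at B3LYP-D3(BJ)/def2-SVP, in electronic energy, raises the barrier, counted from the separated molecules, by 4.2 kcal/mol. The other solvent gets both treatments too: going from the gas phase to a conductor-like polarizable continuum model of toluene at B3LYP-D3(BJ)/def2-SVP, in electronic energy, raises the barrier, counted from the separated molecules, by 3.4 kcal/mol. Its second model completes the set: going from the gas phase to the SMD (solvation model based on density) continuum model of toluene at B3LYP-D3(BJ)/def2-SVP, in electronic energy, moves the barrier, counted from the separated molecules, by 1.0 kcal/mol, which counts as about the same.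

Where does the step lead? The path ends with a -54.0 kcal/mol reaction energy in electronic energy between the minima at the two ends of the path at ωB97M-V/def2-TZVP//B3LYP-D3(BJ)/def2-SVP in the gas phase. The geometry's own level has a -54.6 kcal/mol reaction energy in electronic energy between the minima at the two ends of the path at B3LYP-D3(BJ)/def2-SVP in the gas phase. The calculation also has a -61.1 kcal/mol reaction energy in electronic energy between the separate, relaxed molecules of the two sides at ωB97M-V/def2-TZVP//B3LYP-D3(BJ)/def2-SVP in the gas phase. The blind forecast of -38.0 kcal/mol for the reaction energy in electronic energy between the separate, relaxed molecules of the two sides at ωB97M-V/def2-TZVP//B3LYP-D3(BJ)/def2-SVP in the gas phase came out 23.1 kcal/mol too high.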